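I read the difluoromethyl member off its drawing: `C[N+:9](=[CH2:2])[N-:1]C(=O)C(F)(F)F.FC(F)[C:3]#[CH:7]>>C[N:9]1[CH2:2][CH:7]=[C:3](C(F)F)[N:1]1C(=O)C(F)(F)F`. N1 carries the trifluoroacetyl group and the formal negative charge. N9 carries a methyl group and the formal positive charge. C2 is the methylene carbon on N9. C7 is the terminal alkyne carbon, and C3 is the inner one, bearing the difluoromethyl group. Two bonds form: C2-C7 and N1-C3. C2-N9 drops to a single bond, and C3-C7 drops to a double bond. The other member has the alkyne `[CH:7]#[C:3]C1OCCO1`, with the 1,3-dioxolan-2-yl group on C3. That is the one change. It sits directly on C3, an atom that gains a bond.

What do the structures lead one to expect? The forecaster reasoned that the occupied orbital of the nitrogen partner would donate into the empty orbital of the alkyne. It reasoned that the more electron-poor alkyne should then react with the lower barrier. The forecaster thought the difluoromethyl group would lower that empty orbital strongly. The forecaster mistakenly argued that the oxygen lone pairs of the 1,3-dioxolan-2-yl group would partly offset their own withdrawal, though a saturated carbon keeps those lone pairs out of conjugation with the alkyne. The wider five-membered ring was also expected to get in the way of N1 and its trifluoroacetyl group. The forecaster concluded that the difluoromethyl member should have the lower barrier. It guessed a size for the gap as well, and it reasoned that a group one atom from the reacting centre would keep that gap in check.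

The level is ωB97M-V/def2-TZVP//B3LYP-D3(BJ)/def2-SVP in the gas phase, the energies are given in electronic energy and a barrier is counted from the complex of the two partners, unless something else is named. The blind forecast that the difluoromethyl member would have the lower barrier holds: the barrier in electronic energy above the complex of the two partners at ωB97M-V/def2-TZVP//B3LYP-D3(BJ)/def2-SVP in the gas phase for the 1,3-dioxolan-2-yl member, 19.1 kcal/mol, is higher than that for the difluoromethyl member, 8.4 kcal/mol. On the size of the gap, the blind forecast of 2.0 kcal/mol for the gap by which the difluoromethyl member would lie below the other, both barriers taken in electronic energy above the complex of the two partners at ωB97M-V/def2-TZVP//B3LYP-D3(BJ)/def2-SVP in the gas phase, came out 8.7 kcal/mol too small. Going from one member to the other, the barrier in electronic energy above the complex of the two partners at ωB97M-V/def2-TZVP//B3LYP-D3(BJ)/def2-SVP in the gas phase of the 1,3-dioxolan-2-yl member lies 10.7 kcal/mol above that of the difluoromethyl member.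

Now I open each transition state. The charges are IAO charges and the bond orders are of Wiberg's kind, in the IAO basis, at B3LYP-D3(BJ)/def2-SVP. I start with the place on the path. The transition state is early in both members.

The varied group stands on C3. I ask about N1-C3 now, then C2-C7, then the charge on N1. The two members are about the same in the share of its change in bond order that N1-C3 has made, the charge on C2, the charge on C7 and the charge on C3, all at the transition state. I turn to C2-C7, the bond that forms at C7. The share of its change in bond order that C2-C7 has made at the transition state of the 1,3-dioxolan-2-yl member, 37%, is larger than that at the transition state of the difluoromethyl member, 25%. I look inside the 1,3-dioxolan-2-yl member. At the transition state of the 1,3-dioxolan-2-yl member, C2-C7 is further along than N1-C3.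

Next I read N1. The difluoromethyl member shows a charge of -0.30 e on N1 at the transition state of the difluoromethyl member, and the 1,3-dioxolan-2-yl member shows a charge of -0.32 e on N1 at the transition state of the 1,3-dioxolan-2-yl member.

Where does each path end? The reaction energy in electronic energy between the minima at the two ends of the path at ωB97M-V/def2-TZVP//B3LYP-D3(BJ)/def2-SVP in the gas phase for the 1,3-dioxolan-2-yl member, -48.4 kcal/mol, is higher than that for the difluoromethyl member, -67.1 kcal/mol.

Does the share that C2-C7 has made go along with the barrier in this pair?

In this pair the lower barrier in electronic energy above the complex of the two partners at ωB97M-V/def2-TZVP//B3LYP-D3(BJ)/def2-SVP in the gas phase goes with the smaller share of its change in bond order that C2-C7 has made at the transition state.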